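`COc1ccccc1[C:8]1=[C:1](Cl)[C:10](=[O:3])[C:2](=[O:7])[O:9]1`

A: Two bonds have to break, O9-C2 and C2-C10, and no bond forms between atoms that were apart. The reaction as drawn is `COc1ccccc1[C:8]1=[C:1](Cl)[C:10](=[O:3])[C:2](=[O:7])[O:9]1>>COc1ccccc1[C:8]([C:1](Cl)=[C:10]=[O:3])=[O:9].[C-:2]#[O+:7]`.

B: As drawn, from left to right, this step is a loss of carbon monoxide from a furan-2,3-dione to an alpha-oxoketene.

B: Read the reactant for me, atom by atom.

A: The reactant has a five-membered ring with one oxygen in it. Going round, O9 is joined to C8 and C2, C8 carries the methoxyphenyl group and a double bond to C1, C1 carries the chlorine, and C10 and C2 are neighbouring carbonyl carbons, with O3 on C10 and O7 on C2.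

B: C2 is then the atom held by both breaking bonds.

A: Yes. C2 leaves with O7 as `[C-]#[O+]`, and the ring is gone. The other fragment is `COc1ccccc1[C:8](=[O:9])[C:1](Cl)=[C:10]=[O:3]`, which keeps the methoxyphenyl group on C8 and the chlorine on C1.

B: And the bonds that stay in that fragment.

A: In that drawing O9-C8 rises to a double bond, C1-C8 drops to a single bond and C10-C1 rises to a double bond.

A: Now the path. What follows is electronic energy at B3LYP-D3(BJ)/def2-SVP in the gas phase wherever nothing else is named, with each barrier counted from the minimum at the reactant end of the path. The charges are IAO charges and the bond orders are of Wiberg's kind, in the IAO basis.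

B: Take C2 and its two bonds, O9-C2 and C2-C10.

A: At C2, 1% into the stretch of the path in which the bonds change, the electronic energy at B3LYP-D3(BJ)/def2-SVP in the gas phase stands at 6.4 kcal/mol above the minimum at the reactant end of the path; O9-C2 is 1.45 Å long (bond order 0.91), C2-C10 is 1.62 Å long (0.83).

B: Do O9-C2 and C2-C10 change together or one after the other?

A: Along the path O9-C2 changes before C2-C10. In detail, O9-C2 is half changed at 24% of the stretch of the path in which the bonds change, and C2-C10 is half changed at 41% of that stretch.

B: Where does the transition state lie?

A: The transition state lies at 52% of that stretch. The climb to it comes out as a barrier of 33.4 kcal/mol in electronic energy above the minimum at the reactant end of the path at B3LYP-D3(BJ)/def2-SVP in the gas phase. Beside it stands a barrier of 31.7 kcal/mol in electronic energy above the minimum at the reactant end of the path at ωB97M-V/def2-TZVP//B3LYP-D3(BJ)/def2-SVP in the gas phase.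

B: How far have the two breaking bonds gone at the transition state, judged by bond order?

A: The two breaking bonds have made 73% of their change in bond order at the transition state, on average: by that measure (under 40% early, over 60% late) it is late; where it lies on the way, in per cent of the stretch, is another measure.

B: Take C2 once more.

A: For O9-C2 and C2-C10, 97% into the stretch of the path in which the bonds change, the electronic energy at B3LYP-D3(BJ)/def2-SVP in the gas phase stands at 29.4 kcal/mol above the minimum at the reactant end of the path; O9-C2 is 2.52 Å long (bond order 0.06), C2-C10 is 2.74 Å long (0.04). The point at 97% of that stretch is not the path's end: its energy stands 5.5 kcal/mol above the minimum at the product end of the path. The calculation finds a reaction energy in electronic energy between the minima at the two ends of the path at B3LYP-D3(BJ)/def2-SVP in the gas phase that comes to 23.9 kcal/mol. With the geometries unchanged, a better level, ωB97M-V/def2-TZVP, gives this step a reaction energy of +16.8 kcal/mol.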